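Which bonds does the step `C[C:2]#[N+:7][CH2-:8].Fc1cc(F)cc(C[C:3]#[CH:9])c1>>C[C:2]1=[N:7][CH2:8][CH:9]=[C:3]1Cc1cc(F)cc(F)c1` make and break, and what does the calculation give for its barrier? As drawn, from left to right, this step is a 1,3-dipolar cycloaddition of a nitrile ylide to an alkyne. C2-C3 and C8-C9 have to be made, and the drawing has no bond that breaks outright. The ylide is built on a chain of three heavy atoms: C2, N7 and C8. C2 carries a methyl group and is joined by a triple bond to N7, which bears the formal positive charge. N7 is singly bonded to C8, a methylene end with the formal negative charge. The alkyne has its triple bond between C3 and C9. C9 is the terminal carbon and carries one hydrogen. C3 carries a methylene group, and that methylene links it to a benzene ring with two fluorine atoms, each meta to the link. The product holds a new five-membered ring of C2, N7, C8, C9 and C3, and it has no formal charges. In this ring C3-C9 is a double bond, and a carbon-nitrogen double bond joins C2 to N7. C3 now bears C2 besides its methylene substituent, and C9 bears C8 besides its hydrogen. The geometries come from B3LYP-D3(BJ)/def2-SVP; the barriers, electronic energies in the gas phase, count from the separated molecules. Between B3LYP-D3(BJ)/def2-SVP and B3LYP-D3(BJ)/def2-TZVP this step's barrier moves by +1.9 kcal/mol: from 2.9 kcal/mol to 4.8 kcal/mol. Computed alike, 415 steps of its class show a median move of +1.6 kcal/mol; the middle eight tenths reach from +1.3 kcal/mol to +2.2 kcal/mol: this step lies inside that span. For a next step of this class computed alike, add the class's median to its barrier at B3LYP-D3(BJ)/def2-SVP and allow 0.6 kcal/mol either way for the barrier at B3LYP-D3(BJ)/def2-TZVP: in eight of ten cases or more a counted step stayed within the allowance. If nothing is added, this step's barrier at B3LYP-D3(BJ)/def2-SVP is 1.9 kcal/mol off the one at B3LYP-D3(BJ)/def2-TZVP; adding the median gives 4.5 kcal/mol and leaves 0.3 kcal/mol: within the allowance. None of the 415 steps counted is this step.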